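`CN(C)C(=O)[CH:5]=[N+:4]=[N-:1].C[C:9]#[C:6]C>>CN(C)C(=O)[C@@H:5]1[N:4]=[N:1][C:6](C)=[C:9]1C`

`C[CH:5]=[N+:4]=[N-:1].C[C:9]#[C:6]C>>C[C@@H:5]1[N:4]=[N:1][C:6](C)=[C:9]1C`

The pair shown is made of two reactions of a single class: from left to right as drawn, a 1,3-dipolar cycloaddition of a diazo compound to an alkyne each time.

One group separates the two reactions: C5 bears a dimethylcarbamoyl group in the dimethylcarbamoyl member and a methyl group in the methyl member. In each member the left-hand side holds two separate molecules. One is the diazo compound, a chain of C5, N4 and N1 with a formal positive charge on N4 and a formal negative charge on N1. The other is an alkyne whose triple bond joins C9 and C6, each of these two carbons bearing a methyl group. The right-hand side of each member holds one molecule with a ring of five atoms: C5, N4, N1, C6 and C9. Two bonds stand there that the left-hand side lacks, C5-C9 and N1-C6, and each joins the two molecules of the left-hand side. No drawn bond breaks: C5-N4 drops to a single bond, C9-C6 is drawn as a double bond on the right-hand side, and the formal charges on N4 and N1 are gone. The changed group sits directly on C5, an atom whose bonds change, on both sides of each reaction. In the dimethylcarbamoyl member the carbonyl carbon of the group is the atom bonded to C5.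

Neither the kind of energy nor the level changes: each number is an electronic reaction energy at B3LYP-D3(BJ)/def2-SVP; which member has the lower, that is the more negative, reaction energy is said only for differences above 1.0 kcal/mol; one definition serves both members: right-hand side less left-hand side, taken between the separate, relaxed molecules of the two sides; the four numbers rest on the structures optimised in the gas phase.

In the gas phase the reaction energy of the dimethylcarbamoyl member is -49.3 kcal/mol and that of the methyl member -54.4 kcal/mol: the methyl member is lower in reaction energy by 5.1 kcal/mol.

The dimethylcarbamoyl member's reaction energy in a conductor-like polarizable continuum model of toluene amounts to -48.7 kcal/mol, the methyl member's to -55.3 kcal/mol; the difference comes to 6.6 kcal/mol, and the lower value belongs to the methyl member.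

On paper, the methyl member's reaction forwards and the dimethylcarbamoyl member's backwards add up to an exchange, whose energy is the methyl member's reaction energy less the dimethylcarbamoyl member's.

On going from the gas phase to the conductor-like model of toluene the reaction energy of the dimethylcarbamoyl member shifts by +0.6 kcal/mol, the one of the methyl member by -0.9 kcal/mol; the difference between the two changes by 1.5 kcal/mol, from -5.1 kcal/mol to -6.6 kcal/mol.

From 315 reactions of this class 329 pairs were formed and counted: this change of medium shifts a reaction energy by 0.5 kcal/mol and the difference within a pair by 0.3 kcal/mol, median sizes; in eight pairs out of ten the difference changes by at most 0.8 kcal/mol; ranking is possible in the gas phase for 261 pairs: in the conductor-like model of toluene the ranking comes out the same in 241, opposite in none, too close to call in 20; this pair is part of that count.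

On a further pair from this class, the difference in the conductor-like model of toluene can be put equal to the one in the gas phase, a rule that is off by 0.8 kcal/mol or less eight times out of ten; the lower member stays the lower in 241 of 261 pairs that can be ranked; one reaction energy alone shifts by 0.5 kcal/mol in the median, more than the 0.3 kcal/mol of a difference but short of double; what is measured is the change of medium, not the error of the continuum model.

The rule, applied to this pair, misses by 1.5 kcal/mol, outside the 0.8 kcal/mol allowed; the ranking is the same both times: the methyl member lies lower in the gas phase and in the conductor-like model of toluene.

How often such an estimate holds was counted on some computed cases of the class; for further cases it may hold less often.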